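Let us begin with what the forecaster could see, and what not. It could see the two drawn structures, the list of bonds that change, and the kind of calculation that was asked for. It saw no energy, no distance, no bond order.

Here is the reactant on the board, `[H]/N=[C:9]([C:2]#N)/[C:6](O)=[C:7](\C)N`, and here the product, `C[C:7](N)([C:2]#N)[C:6](O)=[C:9]=N`. In the reactant the cyano carbon C2 is bonded to C9, the carbon of the imine group. C9 is bonded to C6, which bears the hydroxyl group, and C6 is double-bonded to C7, which bears a methyl group and an amino group. In the product C2 is bonded to C7. So C7-C2 forms and C9-C2 breaks. In the drawing C6-C7 drops to a single bond, and C6-C9 rises to a double bond. The four reacting atoms C2, C9, C6 and C7 make a ring of four at the transition state.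

Now the forecast. The forecaster pictured the cyano carbon as a bridge that could keep partial bonds to both carbons at once. It reasoned that the amino and hydroxyl groups would feed electron density into the three-carbon unit, so that the cyano group could be carried as a partly anionic fragment. The forecaster judged that the product would give up a conjugated array, so the step should cost energy. From that the forecaster concluded that the barrier should be the one usual for a shift of a small bridging group. Since the product was thought to lie above the reactant, the forecaster expected a late transition state. In its view the forming bond should therefore be the shorter of the two partial bonds and the breaking bond the longer.

We turn to the calculation, and we take the geometry of the saddle point before anything else. For the two partial bonds the calculation gives 1.99 Å for C7-C2 and 1.90 Å for C9-C2 at the transition state. A word on definitions: bond orders are Wiberg bond orders in the IAO basis and charges are IAO charges, at B3LYP-D3(BJ)/def2-SVP on the data set's geometries. On how much each bond has changed, the calculation says that C7-C2 stands at 40% of its change in bond order at the transition state, and that C9-C2 stands at 55% of its change in bond order. For the pair we also have this: on average the two forming and breaking bonds stand at 48% of their change in bond order. The two bonds of the carbon frame appear as C6-C9 with a bond order of 1.47 and C6-C7 with a bond order of 1.06.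

Next we need energies, and for those a convention: what follows is electronic energy at B3LYP-D3/TZVP in the gas phase wherever nothing else is named, with each barrier counted from the reactant as the data set optimised it on its own. The energies are the RGD1 data set's own, at B3LYP-D3/TZVP; the set assigned the saddle point to this reaction with a trained classifier and reports no path followed from it at a DFT level; bond orders and charges are ours, at B3LYP-D3(BJ)/def2-SVP on the data set's geometries. For the forward step the calculation gives a barrier in electronic energy at B3LYP-D3/TZVP in the gas phase (above the reactant as the data set optimised it on its own) that comes to 72.0 kcal/mol. Between the two sides it gives a 31.2 kcal/mol reaction energy in electronic energy at B3LYP-D3/TZVP in the gas phase (between the molecules of the two sides, each as the data set optimised it on its own). For the way back it gives a reverse barrier in electronic energy at B3LYP-D3/TZVP in the gas phase (above the product as the data set optimised it on its own) that comes to 40.8 kcal/mol.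

Now we go through the items one by one. On the forming bond: the blind forecast of 2.05 Å for C7-C2 at the transition state was 0.06 Å too long, which counts as a hit. On the breaking bond: the forecast of 2.20 Å for C9-C2 was 0.30 Å too long. On the position of the saddle point: the blind forecast that the transition state would be late does not hold: the saddle point is central. On the barrier: the blind forecast of 38.0 kcal/mol for the barrier in electronic energy at B3LYP-D3/TZVP in the gas phase (above the reactant as the data set optimised it on its own) was 34.0 kcal/mol too low.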